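The forecaster thought of charge on seeing `c1[nH]c2c(-n3nc(c4[C@H](CC(Nc43)=O)OC3CCCC3)C)nc[n:6]c2n1.[CH3:8][Br:1]>>Cc1c2[C@H](CC(Nc2n(n1)-c1c2[nH]cnc2[n+:6](cn1)[CH3:8])=O)OC1CCCC1.[Br-:1]`.

As drawn, the step is a displacement of halide from an alkyl halide by the ring nitrogen of a pyridine-type ring.

What changes in the drawing? On the left stand the neutral substrate and the neutral bromomethane. On the right stand a cation and a bromide anion. N6-C8 forms and C8-Br1 breaks. In the product N6 bears the methyl group and a formal positive charge. The substrate holds a six-membered ring fused to a five-membered ring, and it also carries a cyclopentyl ether and a lactam.

How hard should the step be? The forecaster reasoned that two neutral partners giving a cation and an anion would pay for that separation of charge in the barrier. The forecaster judged N6 a poor nucleophile. It reasoned that the second ring nitrogen and the attached pyrazole should pull density from the ring. The fused ring with its ring hydrogen was thought to give some of that density back. The forecaster assumed that the neighbours of N6 would offer little obstacle to the methyl transfer. The forecaster expected a climb somewhat above that of a simple pyridine.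

How long should the two changing bonds be at the saddle point? The forecaster pictured a late saddle point with much of the charge transfer in place. It reasoned that N6-C8 should be fairly short. The forecaster expected C8-Br1 to be stretched well beyond its normal length.

Now the climb itself.

The source of energies and coordinates is a neural network potential, OrbMol v2.

The measure is gas-phase free energy (low modes after Grimme, 1 atm and 298 K), from the partners' complex, where nothing else is named.

The step has a barrier of 35.0 kcal/mol. The blind forecast of 30.0 kcal/mol for the barrier lay 5.0 kcal/mol too low. The barrier belongs to one initial conformer.

Next come the two changing bonds. GFN2-xTB yielded the Wiberg bond orders and the charges. The transition state shows an N6-C8 bond order of 0.45 in the transition state and a C8-Br1 bond order of 0.46. As for the two partners, the substrate has given up charge at the transition state, and the bromomethane has taken up charge at the transition state.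

What of the new bond to nitrogen? The optimised structure shows N6-C8 measuring 1.88 Å in the transition structure. The guess of 1.95 Å for N6-C8 lay 0.07 Å too long. The product side shows an N6-C8 distance of 1.48 Å at the product end.

And the bond to bromine? The reactant side has C8-Br1 measuring 1.94 Å at the path's reactant end, and the calculation shows C8-Br1 measuring 2.52 Å at the transition state. The guess of 2.48 Å for C8-Br1 turned out 0.04 Å too short. The potential aims to copy ωB97M-V with def2-TZVPD.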